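Start with what sits on the ring of `c1ccc([C:10]2=[C:8](C3OCCO3)[C:3](=[O:7])[C:5](=[O:1])[O:9]2)cc1`: a phenyl group on C10, and on the neighbouring C8 a dioxolane ring, joined through its acetal carbon, the carbon that bears both of that ring's oxygens. The whole step as drawn is `c1ccc([C:10]2=[C:8](C3OCCO3)[C:3](=[O:7])[C:5](=[O:1])[O:9]2)cc1>>[O+:1]#[C-:5].c1ccc([C:10](=[O:9])[C:8](C2OCCO2)=[C:3]=[O:7])cc1`. As drawn, from left to right, this step is a loss of carbon monoxide from a furan-2,3-dione to an alpha-oxoketene.

The ring that matters here has five atoms: C10, C8, C3, C5 and O9. O9 is its one oxygen, held between C10 and C5. C10 and C8 share the ring's carbon-carbon double bond. C3 and C5 are adjacent carbonyl carbons, C3 carrying O7 and C5 carrying O1. C5, bound to O9, is the carbonyl carbon of a cyclic ester, and C3, bound to C8 and C5, is that of a ketone. Neither C3 nor C5 has a substituent beyond its carbonyl oxygen and its two ring neighbours. No bond of the phenyl group or the dioxolane ring is among those that change.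

Two bonds break, and both are at C5: O9-C5 and C5-C3. C5 and O1 leave as carbon monoxide, `[C-:5]#[O+:1]`, and C5-O1 rises to a triple bond. In the ring that remains open, O9-C10 rises to a double bond, C8-C10 drops to a single bond, and C3-C8 rises to a double bond. C3-O7 is drawn double on both sides. The organic product, `[O:7]=[C:3]=[C:8]([C:10](=[O:9])c1ccccc1)C1OCCO1`, is an open chain: C10 is now a ketone carbon bearing O9 and the phenyl group, and C8 bears this benzoyl unit, the dioxolane ring and the new double bond to C3, which ends in O7.

Electronic energies in the gas phase, barriers from the reactant at its lowest located minimum; both levels on geometries from B3LYP-D3(BJ)/def2-SVP. From B3LYP-D3(BJ)/def2-SVP to B3LYP-D3(BJ)/def2-TZVP this step's barrier goes from 32.4 kcal/mol to 28.6 kcal/mol: by -3.8 kcal/mol. The 219 steps of its class computed alike show -3.4 kcal/mol in the median for that change, eight of ten between -4.3 kcal/mol and -2.9 kcal/mol: this step lies inside that span. The barrier at B3LYP-D3(BJ)/def2-SVP with the class's median added came within 0.9 kcal/mol of the barrier at B3LYP-D3(BJ)/def2-TZVP in eight of ten or more of these steps: allow for as much on a next step of the class. Held against this step: the sum, 29.0 kcal/mol, lies 0.4 kcal/mol from the barrier at B3LYP-D3(BJ)/def2-TZVP, 28.6 kcal/mol: inside the allowance.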